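Look at the two molecules as drawn, `C=[C:5](C)[CH:9](C)[C:1](C)=[O:3]` and `[OH2:4]`, and read off what sits where. C1 is a carbonyl carbon: it carries a methyl group and the oxygen O3. Its neighbour C9 is a saturated carbon with a methyl group and one hydrogen. C9 in turn bears C5, the substituted carbon of an alkene, which has a methyl group and a terminal methylene end. The water brings O4 and H4. Now compare with the product, `C=[C:5](C)[C:1](C)([OH:3])[CH:9](C)[OH:4]`. The alkenyl carbon has moved over by one position, so C1-C5 forms and C9-C5 breaks. At the vacated carbon, C9-O4 forms. The hydrogen changes oxygens, so O3-H4 forms and O4-H4 breaks. C1-O3 drops to a single bond. The reacting atoms form a ring of six atoms at the transition state.

What would you expect from the structures alone? A forecaster reasoned that nothing assists the water, which would have to serve both as nucleophile and as proton donor. It reasoned that a carbon-carbon bond must be given up on top of that, so it expected a very costly climb. On the sequence, the forecaster argued that the alkene carbon should swing over to the carbonyl carbon while its old bond to C9 would still be largely intact. The forecaster thought that the old bond would give way only as positive charge builds at C9, and that the water oxygen would then capture that carbon. The forecaster concluded that the path should run in two stages through one transition state. It expected that transition state to come late, near the point where the old carbon-carbon bond would finally be severed.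

Now walk the path. Two conventions come with it: the bond orders are of Wiberg's kind, in the IAO basis and the charges are IAO charges. And energies are given in electronic energy at B3LYP-D3(BJ)/def2-SVP in the gas phase, unless something else is named, and a barrier is counted from the complex of the two partners.

Where do the atoms stand at the reactant end? Look at the triangle of C1, C5 and C9, and at how the water sits over it: at 1% of the stretch of the path in which the bonds change the electronic energy at B3LYP-D3(BJ)/def2-SVP in the gas phase is 28.3 kcal/mol above the complex of the two partners, with C1-C5 at 2.08 Å (bond order 0.12), C9-O4 at 2.71 Å (0.01), O3-H4 at 1.79 Å (0.07), C9-C5 at 1.67 Å (0.85), O4-H4 at 0.97 Å (0.80).

Where does the top lie? The transition state lies at 47% of the stretch of the path in which the bonds change. On that position, the blind forecast that the transition state would be late does not hold: judged by how far the bond changes have come, the transition state is central.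

How high is it? The calculation finds a 67.7 kcal/mol barrier in electronic energy above the complex of the two partners at B3LYP-D3(BJ)/def2-SVP in the gas phase. Energies recomputed on the same geometries give a 69.7 kcal/mol barrier in electronic energy above the complex of the two partners at ωB97M-V/def2-TZVP//B3LYP-D3(BJ)/def2-SVP in the gas phase. For the height, then: the blind forecast of 52.0 kcal/mol for the barrier in electronic energy above the complex of the two partners at B3LYP-D3(BJ)/def2-SVP in the gas phase lies 15.7 kcal/mol under the calculated value.

Do the bonds change one after the other? Take the migrating carbon against the water oxygen: along the path C1-C5 changes before C9-O4. The old bond of the migrating carbon can be set against the same partner: along the path C9-C5 changes before C9-O4. What about the hydrogen between its two oxygens? Along the path O3-H4 and O4-H4 change together. Now the two carbon-carbon bonds. The blind forecast that C1-C5 would change before C9-C5 along the path stays open: the calculation does not settle it. As to the shape of the path, the forecast that the path would run in two stages does not hold: the path has a single stage.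

Finally, go to the product end and look at the same five bonds, this time with an eye on the new bond from C9 to the water oxygen and on where H4 sits: at 97% of the stretch of the path in which the bonds change the electronic energy at B3LYP-D3(BJ)/def2-SVP in the gas phase is 18.9 kcal/mol above the complex of the two partners, with C1-C5 at 1.55 Å (bond order 0.95), C9-O4 at 1.63 Å (0.87), O3-H4 at 0.98 Å (0.76), C9-C5 at 2.47 Å (0.01), O4-H4 at 1.68 Å (0.11).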